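The opening thought on seeing the structures is of the ring that has to close: `CC(C)C[C:5](=[O:3])[CH:7]=[C:1]=[O:8].FC(F)(F)[CH:10]=[O:2]>>CC(C)C[C:5]1=[CH:7][C:1](=[O:8])[O:2][C@H:10](C(F)(F)F)[O:3]1`. As drawn, from left to right, this step is a [4+2] cycloaddition of an alpha-oxoketene with a carbonyl compound to a 1,3-dioxin-4-one. Partner A is `CC(C)C[C:5](=[O:3])[CH:7]=[C:1]=[O:8]`, which bears C1, O3, C5, C7 and O8, and partner B is `[O:2]=[CH:10]C(F)(F)F`, which bears O2 and C10. In partner A, C5 carries a branched alkyl chain and the carbonyl oxygen O3, C7 carries one hydrogen, and C1 is the central carbon of the ketene, doubly bonded to both C7 and O8. In partner B, C10 carries one hydrogen and the trifluoromethyl group, and it is doubly bonded to O2. The four atoms O3, C5, C7 and C1 of partner A meet the two atoms C10 and O2 of partner B. Two bonds form, O3-C10 and C1-O2. O3-C5 drops to a single bond, C7-C1 drops to a single bond, C10-O2 drops to a single bond, and C5-C7 rises to a double bond. The drawn product holds a six-membered ring. O8 stays outside the ring as the carbonyl oxygen on C1.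

The forecaster reasoned that C1 was the most electrophilic site in the system, so the lone pair of O2 would engage it first. The forecaster thought that O3 was a modest nucleophile, but that the trifluoromethyl group would make C10 unusually electrophilic. From this pair of arguments, C1-O2 should be well advanced at the transition state, and O3-C10 should be longer but clearly engaged. The forecaster concluded that the transition state would be central. The forecaster argued that ketenes add readily, and it reasoned that the aldehyde was strongly activated. The forecaster inferred a figure for the free-energy barrier from these two points.

How close do the reacting atoms come at the saddle point? The calculation locates it with a single imaginary frequency of 177i cm-1. O3-C10 makes up 30% of the stretching of the two forming bonds in the imaginary mode, and C1-O2 makes up 70% of the stretching of the two forming bonds in the imaginary mode. The optimised structure has O3-C10 at 2.00 Å at the transition state, and next comes O3-C10 at 1.41 Å at the product end of the path. The blind forecast of 2.20 Å for O3-C10 at the transition state came out 0.20 Å too long. The oxygen of partner B and the ketene carbon are the other contact: the geometry shows C1-O2 at 2.18 Å, and next comes C1-O2 at 1.40 Å at the product end of the path. The blind forecast of 1.80 Å for C1-O2 at the transition state came out 0.38 Å too short.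

How much bonding do these contacts carry? Bond orders are Wiberg bond orders in the IAO basis and charges are IAO charges, at B3LYP-D3(BJ)/def2-SVP. The two new links have a bond order of 0.28 for O3-C10 at the transition state and a bond order of 0.16 for C1-O2. The framework of partner A shows a bond order of 1.22 for C5-C7, a bond order of 1.57 for O3-C5 and a bond order of 1.45 for C7-C1. The carbonyl bond of partner B has a bond order of 1.67 for C10-O2, and the ketene end of partner A has a bond order of 2.11 for C1-O8. O3-C10 stands at 27% of its change in bond order, and C1-O2 stands at 17% of its change in bond order. On average the two forming bonds stand at 22% of their change in bond order. The pair of forming bonds shows a synchronicity of 0.76 at the transition state. The blind forecast that the transition state would be central does not hold: this is an early transition state.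

What happens to the charges on the two oxygens? The path begins with O2 with a charge of -0.34 e at the reactant end of the path and moves on to O2 with a charge of -0.44 e at the transition state. On the other oxygen it begins with O3 with a charge of -0.47 e at the reactant end of the path and moves on to O3 with a charge of -0.41 e at the transition state.

Now for the frontier orbitals and the energies. The level is ωB97M-V/def2-TZVP//B3LYP-D3(BJ)/def2-SVP in the gas phase and the energies are given in free energy (harmonic, 1 M), unless something else is named; a barrier is counted from the complex of the two partners. Partner A has the HOMO of partner A at -6.9 eV at B3LYP-D3(BJ)/def2-SVP and the LUMO of partner A at -1.6 eV at B3LYP-D3(BJ)/def2-SVP. Partner B has the HOMO of partner B at -8.3 eV at B3LYP-D3(BJ)/def2-SVP and the LUMO of partner B at -2.2 eV at B3LYP-D3(BJ)/def2-SVP. Across the two partners, the gap from the HOMO of partner A to the LUMO of partner B at B3LYP-D3(BJ)/def2-SVP, 4.7 eV, is smaller than the gap from the HOMO of partner B to the LUMO of partner A at B3LYP-D3(BJ)/def2-SVP, 6.7 eV. What does it cost to bend each partner into its shape at the saddle point? The electronic distortion energy of partner A at B3LYP-D3(BJ)/def2-SVP in the gas phase, 10.4 kcal/mol, is larger than that of partner B, 5.0 kcal/mol. Set against that cost stands an electronic interaction energy of -22.0 kcal/mol between the two distorted partners at the transition state at B3LYP-D3(BJ)/def2-SVP in the gas phase. Over the whole step the calculation reports a reaction energy in free energy (harmonic, 1 M) between the minima at the two ends of the path at ωB97M-V/def2-TZVP//B3LYP-D3(BJ)/def2-SVP in the gas phase that comes to -19.3 kcal/mol. For the climb itself, the calculation arrives at a barrier of 9.7 kcal/mol in free energy (harmonic, 1 M) above the complex of the two partners at ωB97M-V/def2-TZVP//B3LYP-D3(BJ)/def2-SVP in the gas phase. The blind forecast of 14.0 kcal/mol for the barrier in free energy (harmonic, 1 M) above the complex of the two partners at ωB97M-V/def2-TZVP//B3LYP-D3(BJ)/def2-SVP in the gas phase came out 4.3 kcal/mol too high.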